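The forecaster in this case could see the two structures, the bonds that change, the level and the medium; it could see no number of the calculation, neither an energy nor a distance. The step as drawn is `N/[CH:5]=[N:7]\[CH:3](N)[NH2:8]>>N[CH:5](/[N:7]=[CH:3]/N)[NH2:8]`.

On the left, C3 is a saturated carbon that carries one hydrogen, the amino nitrogen N8, a second amino group and the nitrogen N7. C5 is joined to N7 by a double bond and carries one hydrogen and an amino group of its own. On the right, N8 stands on C5, which now bears two amino groups, while C3 keeps one amino group and is doubly bonded to N7. Read across the arrow, N8-C5 forms, C3-N8 breaks, C5-N7 drops to a single bond and C3-N7 rises to a double bond. The nitrogen N7 stays bonded to both carbons, and the reacting atoms C3, N7, C5 and N8 form a ring of four atoms at the transition state.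

From these structures the forecaster pictured a single four-centre event. The forecaster reasoned that the lone pair of N8 would attack C5 as C3-N8 stretched. The electrons would be taken up by the developing double bond between C3 and N7. The forecaster thought that the amino groups would help by stabilising positive charge on the carbon losing the nitrogen. The forecaster judged that a four-membered ring of two carbons and two nitrogens would still be intrinsically costly with no catalyst or proton relay present. The forecaster concluded that this cost would set the barrier. The forecaster reasoned that the shift was degenerate in character and that the transition state should be nearly symmetric. The breaking and the forming bond should have almost the same length, each stretched beyond a normal single bond. That symmetry should place the transition state centrally between reactant and product.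

Energies are given in electronic energy at ωB97M-V/def2-TZVP//B3LYP-D3(BJ)/def2-SVP in the gas phase, unless something else is named, and a barrier is counted from the minimum at the reactant end of the path. The calculation places this rearrangement behind a barrier in electronic energy above the minimum at the reactant end of the path at ωB97M-V/def2-TZVP//B3LYP-D3(BJ)/def2-SVP in the gas phase that comes to 59.1 kcal/mol. The blind forecast of 40.0 kcal/mol for the barrier in electronic energy above the minimum at the reactant end of the path at ωB97M-V/def2-TZVP//B3LYP-D3(BJ)/def2-SVP in the gas phase came out 19.1 kcal/mol too low. The two ends of the path are separated by a reaction energy of 5.3 kcal/mol in electronic energy between the minima at the two ends of the path at ωB97M-V/def2-TZVP//B3LYP-D3(BJ)/def2-SVP in the gas phase.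

The geometry of the four-membered ring comes next. For the breaking bond, the path opens with C3-N8 measuring 1.47 Å at the reactant end of the path and arrives at C3-N8 measuring 1.68 Å at the transition state. The forecast of 1.95 Å for C3-N8 came out 0.27 Å too long. The forming bond ends the path with N8-C5 measuring 1.48 Å at the product end of the path, and the saddle point has N8-C5 measuring 1.67 Å at the transition state. The forecast of 1.95 Å for N8-C5 came out 0.28 Å too long.

Bond orders and charges are the next question. By bond order is meant the Wiberg bond order in the IAO basis, by charge the IAO charge, at B3LYP-D3(BJ)/def2-SVP. The saddle point carries an N8-C5 bond order of 0.71 at the transition state and a C3-N8 bond order of 0.69. Around N7 the computed values are a C5-N7 bond order of 1.12 and a C3-N7 bond order of 1.18. The migrating nitrogen has a charge of -0.56 e on N8 at the reactant end of the path, set beside a charge of -0.40 e on N8 at the transition state. The carbon receiving it has a charge of 0.13 e on C5 at the reactant end of the path, set beside a charge of 0.24 e on C5 at the transition state. The carbon giving it up has a charge of 0.20 e on C3 at the reactant end of the path, set beside a charge of 0.25 e on C3 at the transition state.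

How far have the two bonds come? N8-C5 has covered 73% of the way to its product bond order, and C3-N8 has covered 31% of the way to its product bond order. At the transition state, C3-N8 is less advanced than N8-C5. Over the pair, the two forming and breaking bonds have made 52% of their change in bond order on average at the transition state. As for the place of the structure on the path, the blind forecast that the transition state would be central holds: the saddle point is central.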